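Student: How do I judge, from the drawing alone, what it costs this molecule to throw out dihydrogen, and where the saddle point lies?

Here is the problem as it is set. Take the step `[H]/N=[CH:6]/[NH:1]C(=O)C(=C)C>>C=C(C)C(=O)[N:1]=[C:6]=N.[H][H]`, in which one reactant gives two products. The level is B3LYP-D3/TZVP in the gas phase and the energies are given in electronic energy, unless something else is named; a barrier is counted from the reactant as the data set optimised it on its own. The energies are the RGD1 data set's own, at B3LYP-D3/TZVP; the set assigned the saddle point to this reaction with a trained classifier and reports no path followed from it at a DFT level; bond orders and charges are ours, at B3LYP-D3(BJ)/def2-SVP on the data set's geometries. Wanted are the barrier and the position of the transition state between reactant and products.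

Begin with the drawing. In the reactant `[H]/N=[CH:6]/[NH:1]C(=O)C(=C)C`, C6 carries H6, and its neighbour N1 carries H1 and the acyl group. On the product side the two hydrogens stand as a molecule of their own, `[H][H]`, and what remains is `C=C(C)C(=O)[N:1]=[C:6]=N`. So C6-H6 breaks, N1-H1 breaks, and H1-H6 forms. N1 and C6 are drawn with a single bond in the reactant and a double bond in the product, so N1-C6 rises to a double bond. The four reacting atoms are H6, C6, N1 and H1, and they form a ring of four atoms at the transition state.

What would one expect of such a ring? The forecaster reasoned that H1 should leave N1 with the character of a proton and that H6 should leave C6 with the character of a hydride. It expected the two old bonds to be stretched before the new bond between the hydrogens gained strength, and it thought the orbitals would be poorly aligned in so small a ring. The forecaster argued that the acyl group on N1 should make H1 easier to release, and that the second nitrogen on C6 should help H6 to depart. Even with that help, the forecaster judged that the elimination should be costly. For the geometry it pictured a compact ring, in which the hydrogens would stand close and N1-H1 would be clearly stretched.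

Now the height. The calculation gives a barrier of 98.1 kcal/mol in electronic energy at B3LYP-D3/TZVP in the gas phase (above the reactant as the data set optimised it on its own). On the barrier: the blind forecast of 78.0 kcal/mol for the barrier in electronic energy at B3LYP-D3/TZVP in the gas phase (above the reactant as the data set optimised it on its own) lies 20.1 kcal/mol under the calculated value. For the balance of the two sides the calculation gives a reaction energy in electronic energy at B3LYP-D3/TZVP in the gas phase (between the molecules of the two sides, each as the data set optimised it on its own) that comes to 31.1 kcal/mol. The back reaction, in which dihydrogen adds to N1 and C6, meets a 67.0 kcal/mol reverse barrier in electronic energy at B3LYP-D3/TZVP in the gas phase (above the separate products, each as the data set optimised it on its own).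

Next the geometry of the ring. The calculated saddle point shows 1.00 Å for H1-H6 and 1.51 Å for C6-H6 and 1.38 Å for N1-H1 at the transition state. On the new bond: the forecast of 1.02 Å for H1-H6 is 0.02 Å longer than the calculated value and counts as a hit. On the bond from nitrogen to hydrogen: the forecast of 1.36 Å for N1-H1 is 0.02 Å shorter than the calculated value and counts as a hit.

How far has each bond changed in that one picture? A word on terms: by bond order is meant the Wiberg bond order in the IAO basis, by charge the IAO charge, at B3LYP-D3(BJ)/def2-SVP on the data set's geometries. For the two bonds that break, C6-H6 has made 59% of its change in bond order at the transition state, and N1-H1 has made 62% of its change in bond order. For the bond that forms, H1-H6 has made 35% of its change in bond order. The ring bond between the heavy atoms appears as N1-C6 with a bond order of 1.41. How are the two hydrogens charged there? The calculation finds a charge of -0.10 e on H6 and a charge of 0.25 e on H1. As for the position, on average the three forming and breaking bonds stand at 52% of their change in bond order, and the saddle point is central.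

The answer: a barrier of 98.1 kcal/mol in electronic energy at B3LYP-D3/TZVP in the gas phase (above the reactant as the data set optimised it on its own); a central transition state.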